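The bonds to be made and broken are those of `C/[N:9]=[C:1](\C(F)(F)F)[O:7][c:5]1ccccc1>>C[N:9]([C:1](C(F)(F)F)=[O:7])[c:5]1ccccc1`: C5-N9 forms and C5-O7 breaks. The step drawn here, read from left to right, is a Chapman rearrangement. The reactant, `C/[N:9]=[C:1](/[O:7][c:5]1ccccc1)C(F)(F)F`, is an aryl imidate. Its central carbon, C1, carries three substituents: a trifluoromethyl group, the oxygen O7 and, through a double bond, the nitrogen N9. N9 carries a methyl group and no hydrogen. O7 is a bridge of two single bonds, one to C1 and one to C5, and C5 is the ring carbon through which the phenyl group is attached. That phenyl ring has six carbons and carries no substituent apart from the oxygen. Across the double bond as drawn, the methyl group on N9 stands trans to O7 and cis to the trifluoromethyl group on C1.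

The reacting atoms are therefore C1, N9, O7 and C5, and every other atom keeps its neighbours: the methyl group stays on N9, the trifluoromethyl group stays on C1, and the phenyl ring stays whole, with C5 as its point of attachment. One molecule stands on each side of the arrow, with the same atoms in both, so reactant and product are isomers. Two further bonds change their order: O7-C1 rises to a double bond and C1-N9 drops to a single bond. The product, `C[N:9]([C:1](=[O:7])C(F)(F)F)[c:5]1ccccc1`, is a tertiary amide, in which N9 now bears the methyl group, the phenyl ring and C1, and O7 is a carbonyl oxygen on C1.

Gas phase, electronic energies, barriers from the reactant at its lowest located minimum; the geometries come from B3LYP-D3(BJ)/def2-SVP. -0.6 kcal/mol: by so much this step's barrier moves from B3LYP/def2-SVP, 44.3 kcal/mol, to B3LYP-D3(BJ)/def2-SVP, 43.7 kcal/mol. That move has a median of -0.3 kcal/mol in its class (102 steps computed alike) and runs from -1.2 kcal/mol to +0.2 kcal/mol in eight of ten: this step lies inside that span. The class's median move, -0.3 kcal/mol, is small: what counts on a next step of this class computed alike is the allowance: the barrier at B3LYP/def2-SVP with the median added came within 0.9 kcal/mol of the barrier at B3LYP-D3(BJ)/def2-SVP in eight of ten or more of these steps. For this step the sum is 44.0 kcal/mol and the barrier at B3LYP-D3(BJ)/def2-SVP 43.7 kcal/mol: 0.3 kcal/mol apart, within the allowance.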